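`O=c1o[cH:7][cH:6][cH:5][cH:4]1.Cc1ccc([CH:2]=[CH2:8])cc1>>Cc1ccc([C@H:2]2[C@@H:4]3C(=O)O[C@@H:7]([CH:6]=[CH:5]3)[CH2:8]2)cc1`

`O=c1o[cH:7][cH:6][cH:5][cH:4]1.O=[N+]([O-])[CH:2]=[CH2:8]>>O=C1O[C@H:7]2[CH:6]=[CH:5][C@@H:4]1[C@H:2]([N+](=O)[O-])[CH2:8]2`

Read from left to right, both reactions drawn here are of one class: each is a Diels-Alder reaction of a 2-pyrone with an alkene.

Same in the 4-methylphenyl member and the nitro member: the diene is the pyrone, a six-membered ring of five carbons and one oxygen. Its lactone unit, a carbonyl carbon bonded to the ring oxygen, links the two diene ends: C4 sits on the carbonyl carbon, C7 on the ring oxygen, and C5 and C6 lie between them. The partner in each reaction is an alkene with the double bond C2-C8, where C8 is the methylene end. Two bonds form, C4-C2 and C7-C8, and no bond breaks as drawn. C5-C6 rises to a double bond. C4-C5 and C6-C7 each drop to a single bond, and so does C2-C8.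

The one change is the group on C2. In the 4-methylphenyl member it is a benzene ring attached through a ring carbon, with a methyl group para to that attachment. In the nitro member it is a nitro group attached through nitrogen, which carries a formal plus charge, with a formal minus charge on one oxygen. C2 gains the bond to C4, so the group stands directly on a reacting atom.

Each product is a bridged bicyclic lactone. C4 and C7 are the bridgeheads, joined by three two-atom bridges: the lactone unit, the alkene C5-C6, and C2-C8, with the group on C2 next to bridgehead C4.

The two barriers have one kind of zero: the separated molecules; the level and the medium stay the same throughout: B3LYP-D3(BJ)/def2-SVP, in the gas phase; each structure is optimised at B3LYP-D3(BJ)/def2-SVP, and the harmonic frequencies are computed on it at the same level; a gap is called only where it is larger than 1.0 kcal/mol; zero-point-corrected means that the zero-point energy of the harmonic vibrations is added to the electronic energy.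

The barriers in electronic energy are 13.3 kcal/mol for the 4-methylphenyl member and 11.4 kcal/mol for the nitro member; the nitro member's is the lower by 1.9 kcal/mol.

For the 4-methylphenyl member the barrier in the zero-point-corrected energy is 14.7 kcal/mol, for the nitro member it is 13.0 kcal/mol, a gap of 1.7 kcal/mol with the nitro member as the lower.

The change from electronic energy to the zero-point-corrected energy moves the 4-methylphenyl member's barrier by +1.4 kcal/mol and the nitro member's by +1.6 kcal/mol; with its sign, as the nitro member's barrier less the 4-methylphenyl member's, the gap reads -1.9 kcal/mol and then -1.7 kcal/mol: a move of 0.2 kcal/mol.

Taking the counted pairs of the class together, 178 pairs of 125 reactions, the sizes of the moves have these medians: 1.5 kcal/mol for a barrier, 0.1 kcal/mol for a gap; for eight of ten gaps the move is 0.2 kcal/mol or less; the order that is called in electronic energy, in 128 pairs, stands in the zero-point-corrected energy in 126, is turned round in none and is too close to call in 2; this pair is one of those counted.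

Where a further pair of the class comes in, the gap in electronic energy stands for the gap in the zero-point-corrected energy, give or take 0.2 kcal/mol in eight cases of ten; a barrier by itself moves by 1.5 kcal/mol in the median, at least twice as far as a gap (0.1 kcal/mol); how true the harmonic treatment is lies outside these numbers.

Here the gap moves by 0.2 kcal/mol and so lies within the 0.2 kcal/mol that eight of ten keep; the pair's order holds: the nitro member has the lower barrier in electronic energy and in the zero-point-corrected energy.

How often such an estimate holds was counted on some computed cases of the class; for further cases it may hold less often.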